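Start with the drawing: `c1cc(F)ccc1-c1[c:7]c(c(nc1)N)N(C[CH:4]=[CH2:8])C(=O)c1cc(ncc1)NC(C1CC1)=O>>c1cnc(NC(C2CC2)=O)cc1C(=O)N1C[CH:4][CH2:8][c:7]2c1c(N)ncc2-c1ccc(cc1)F`. C7 is a carbon of the pyridine ring and carries the unpaired electron. One ring neighbour of C7 bears the fluorophenyl group, and the other bears the amide nitrogen; the ring amino group sits on the next carbon along. That amide nitrogen holds two further groups. One is an acyl group from a second pyridine ring, which has a cyclopropyl amide on it. The other is the allyl chain, a methylene joined to C4, with C8 as the terminal methylene of the double bond. In the product, C7 and C8 are bonded and the unpaired electron stands on C4.

The drawing shows an attack of an aryl radical on an allyl group that makes a six-membered ring.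

One bond forms, C8-C7. C8-C4 becomes single. Two questions come straight from this. How close are C8 and C7 at the saddle point, and how much has C8-C4 stretched there? The computed structure shows C8-C7 at 2.37 Å at the saddle, alongside C8-C4 at 1.34 Å at the saddle point. For comparison, the alkene in the reactant shows C8-C4 of length 1.32 Å at the start of the path. The product has a C8-C4 separation of 1.49 Å at the product end of the path, alongside C8-C7 at 1.51 Å at the product end.

Now the energy: what is the barrier, and where does the step land? For the energies, gas-phase electronic energy is meant, measured from the minimum at the start of the path. The origin of the energies and structures is the neural network potential OrbMol v2. The calculation gives a 3.4 kcal/mol barrier for this ring closure. For the balance of the step, it has a reaction energy that comes to -39.8 kcal/mol between the two end minima. One starting conformer underlies the barrier. The potential aims to copy ωB97M-V/def2-TZVPD.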